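Which bonds change in `O=C(C(F)(F)F)[C:6]#[N+:1][S-:5].CN(C)C(=O)[C:4]#[N:3]>>CN(C)C(=O)[c:4]1[s:5][n:1][c:6](C(=O)C(F)(F)F)[n:3]1`, and how far is the barrier of this step corrected?

The step drawn here, read from left to right, is a 1,3-dipolar cycloaddition of a nitrile sulfide to a nitrile.

Two new bonds have to be made, C6-N3 and S5-C4, and no bond has to be broken outright. Two further bonds, C6-N1 and N3-C4, link the same atoms on both sides of the arrow: each is drawn as a triple bond on the left and as a ring bond on the right.

Take the nitrile sulfide, `O=C(C(F)(F)F)[C:6]#[N+:1][S-:5]`. It holds a chain of three atoms, C6, N1 and S5. C6 is triply bonded to N1, and N1 carries the positive formal charge. S5 stands at the end of the chain, is bonded to N1 alone and carries the negative formal charge. Beyond the chain, C6 bears a trifluoroacetyl group, attached through its carbonyl carbon, which also holds the trifluoromethyl group.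

Now the nitrile, `CN(C)C(=O)[C:4]#[N:3]`. Its cyano group is the pair C4 and N3, joined by a triple bond. N3 stands at the end of the molecule and bears nothing else. C4 bears the dimethylamide group, attached through its carbonyl carbon, and the amide nitrogen holds two methyl groups.

The two ends of the chain, C6 and S5, are the atoms that bond to the cyano group: C6 to N3, and S5 to C4.

The product, `CN(C)C(=O)[c:4]1[s:5][n:1][c:6](C(=O)C(F)(F)F)[n:3]1`, holds a new five-membered ring of S5, N1, C6, N3 and C4, with no formal charge left on N1 or S5. In this ring, C6 bears the trifluoroacetyl group and C4 the dimethylamide group.

Counted from the separated molecules; in this class two molecules meet at the saddle point; all at B3LYP-D3(BJ)/def2-SVP in the gas phase, the geometries and harmonic frequencies too. Added here is the change in zero-point energy, the energy that a molecule's vibrations keep even at absolute zero. In electronic energy 3.2 kcal/mol, with zero-point energy 3.9 kcal/mol: this reaction's correction comes to +0.7 kcal/mol. In the 30 reactions counted for this class the median correction is +0.9 kcal/mol, four in five from +0.6 kcal/mol to +1.3 kcal/mol. Among these reactions a correction of +0.9 kcal/mol brought the electronic barrier to the one with zero-point energy, within a margin of 0.4 kcal/mol, in at least four cases in five. Here: 4.1 kcal/mol by the sum, 3.9 kcal/mol by the calculation: 0.2 kcal/mol apart, inside the margin.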